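Student: For this reaction, `c1(c(=O)oc2c([c:9]1[O-:5])ccc(OC)c2)[C@@H](c1ccccc1)CC.[CH3:3][Cl:4]>>C([C@H](c1ccccc1)c1c(=O)oc2cc(OC)ccc2[c:9]1[O:5][CH3:3])C.[Cl-:4]`, how large is the barrier, and what do the changing bonds look like at the saddle point?

Tutor: Let us begin with somebody who saw only the structures. At first sight the forecaster pictured O5 attacking C3 from the back side and chloride leaving opposite it. The forecaster expected the phenyl-bearing side chain next to C9 to limit the directions of approach and to add to the barrier. The forecaster judged the nature of the nucleophile to be the main factor. It reasoned that the charge on O5 would be spread into the lactone carbonyl and, mistakenly, into the fused benzene ring, which is in fact only cross-conjugated at C9. That spreading should make the anion stabilised and weakly basic. The forecaster assumed that the methoxy group could not change this much. The forecaster argued that charge would have to concentrate on the departing chloride while the delocalisation was partly given up. The barrier should therefore be higher than for a phenoxide. The free energy correction should be small, since both species compared would be bimolecular assemblies. The forecaster reasoned that a stabilised anion would give a step close to thermoneutral. The transition state should then be somewhat late. It expected C3-Cl4 to be clearly stretched from its normal value. O5-C3 should remain longer than a finished ether bond.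

Now let us turn to the calculation, reading the drawing once more. As drawn, O5-C3 forms and C3-Cl4 breaks. O5 bears the formal negative charge in the substrate, and chlorine sits on C3 in the chloromethane.

The change drawn is an SN2 attack on an alkyl halide by an aryloxide.

The source of both geometries and energies is the neural network potential OrbMol v2.

The scale is gas-phase free energy (low modes after Grimme, at 298 K and 1 atm), from the partners' complex, unless noted.

You asked about the height, and this step has a 24.8 kcal/mol barrier. The barrier comes from a single initial conformer.

The blind forecast of 23.0 kcal/mol for the barrier came out 1.8 kcal/mol too low.

Next, look at the three reacting atoms, for which the saddle point has O5-C3-Cl4 at 178° at the transition state.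

GFN2-xTB gave both the charges and the Wiberg bond orders.

Take O5-C3, the new bond. The product carries O5-C3 at 1.44 Å at the path's product end, and the saddle point has O5-C3 at 1.86 Å in the transition structure.

The forecast of 1.92 Å for O5-C3 lay 0.06 Å too long.

The same bond at the saddle point shows an O5-C3 bond order of 0.49. O5 is also bonded to C9, and that link stands at a C9-O5 bond order of 1.26.

On the charges, the substrate has given up charge at the transition state, and the chloromethane has taken up charge at the transition state.

The remaining bond is C3-Cl4, which breaks. The saddle point has a C3-Cl4 bond order of 0.36 at the transition state. For its length, the reactant has C3-Cl4 at 1.80 Å in the path's first minimum, and the saddle point has C3-Cl4 at 2.39 Å at the saddle point.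

The forecast of 2.18 Å for C3-Cl4 came out 0.21 Å too short. The potential imitates ωB97M-V/def2-TZVPD.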